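`C/[N+:3]([O-:8])=[CH:7]/C1CC1.COC[C:4]#[C:2]C`

The ring of atoms in which the bonds change at the saddle point has five members, C7, N3, O8, C4 and C2, and the reaction as drawn shows where each of them comes from: `C/[N+:3]([O-:8])=[CH:7]/C1CC1.COC[C:4]#[C:2]C>>COC[C:4]1=[C:2](C)[C@@H:7](C2CC2)[N:3](C)[O:8]1`. The step drawn here, read from left to right, is a 1,3-dipolar cycloaddition of a nitrone to an alkyne. On the left, N3 carries a methyl group and the formally negative O8, and it is doubly bonded to C7, which bears a cyclopropyl ring and one hydrogen. The other molecule holds C2 and C4 in a triple bond, with a methyl group on C2 and a methoxymethyl group on C4. Two bonds form, C7-C2 and O8-C4, and the product is drawn with a five-membered ring. C7-N3 drops to a single bond. C2-C4, triple on the left, is drawn double on the right.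

The saddle point and the minima on both sides were optimised at B3LYP-D3(BJ)/def2-SVP, and every other level in this discussion is a single point on those geometries. How high is the barrier for this pair, what is the reaction energy, and how far do these numbers differ from level to level? The setting, unless another is named: electronic energy, B3LYP-D3(BJ)/def2-SVP, the gas phase, with a barrier measured from the separated molecules. The calculation arrives at a 9.4 kcal/mol barrier above the separated molecules, in electronic energy at B3LYP-D3(BJ)/def2-SVP in the gas phase, the reference for each shift discussed here. For the overall step it has a -48.1 kcal/mol reaction energy between the separate, relaxed molecules of the two sides, in electronic energy at B3LYP-D3(BJ)/def2-SVP in the gas phase.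

With the basis set of the optimisation kept and the functional replaced, the step now shows an 11.8 kcal/mol barrier above the separated molecules, in electronic energy at ωB97X-D/def2-SVP//B3LYP-D3(BJ)/def2-SVP in the gas phase. Its overall energy change stands as a -53.8 kcal/mol reaction energy between the separate, relaxed molecules of the two sides, in electronic energy at ωB97X-D/def2-SVP//B3LYP-D3(BJ)/def2-SVP in the gas phase. In electronic energy in the gas phase, the change from B3LYP-D3(BJ)/def2-SVP to ωB97X-D/def2-SVP//B3LYP-D3(BJ)/def2-SVP raises the barrier, counted from the separated molecules, by 2.4 kcal/mol.

With the same functional and another basis set, this single point yields a 15.0 kcal/mol barrier above the separated molecules, in electronic energy at ωB97X-D/6-311+G(d,p)//B3LYP-D3(BJ)/def2-SVP in the gas phase, and beside it stands a -46.9 kcal/mol reaction energy between the separate, relaxed molecules of the two sides, in electronic energy at ωB97X-D/6-311+G(d,p)//B3LYP-D3(BJ)/def2-SVP in the gas phase. In electronic energy in the gas phase, the change from B3LYP-D3(BJ)/def2-SVP to ωB97X-D/6-311+G(d,p)//B3LYP-D3(BJ)/def2-SVP raises the barrier, counted from the separated molecules, by 5.6 kcal/mol.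

With that basis set and a further functional, the saddle point comes out with a 14.0 kcal/mol barrier above the separated molecules, in electronic energy at M06-2X/6-311+G(d,p)//B3LYP-D3(BJ)/def2-SVP in the gas phase, and the two sides are separated by a -47.2 kcal/mol reaction energy between the separate, relaxed molecules of the two sides, in electronic energy at M06-2X/6-311+G(d,p)//B3LYP-D3(BJ)/def2-SVP in the gas phase. In electronic energy in the gas phase, the change from B3LYP-D3(BJ)/def2-SVP to M06-2X/6-311+G(d,p)//B3LYP-D3(BJ)/def2-SVP raises the barrier, counted from the separated molecules, by 4.6 kcal/mol.

The same functional with another basis set gives a 16.3 kcal/mol barrier above the separated molecules, in electronic energy at M06-2X/def2-TZVP//B3LYP-D3(BJ)/def2-SVP in the gas phase, together with a -45.0 kcal/mol reaction energy between the separate, relaxed molecules of the two sides, in electronic energy at M06-2X/def2-TZVP//B3LYP-D3(BJ)/def2-SVP in the gas phase. In electronic energy in the gas phase, the change from B3LYP-D3(BJ)/def2-SVP to M06-2X/def2-TZVP//B3LYP-D3(BJ)/def2-SVP raises the barrier, counted from the separated molecules, by 6.9 kcal/mol.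

With the basis set of the level before and one more functional, the step has a 13.0 kcal/mol barrier above the separated molecules, in electronic energy at PBE0-D3(BJ)/def2-TZVP//B3LYP-D3(BJ)/def2-SVP in the gas phase, and its two sides stand apart by a -47.8 kcal/mol reaction energy between the separate, relaxed molecules of the two sides, in electronic energy at PBE0-D3(BJ)/def2-TZVP//B3LYP-D3(BJ)/def2-SVP in the gas phase. In electronic energy in the gas phase, the change from B3LYP-D3(BJ)/def2-SVP to PBE0-D3(BJ)/def2-TZVP//B3LYP-D3(BJ)/def2-SVP raises the barrier, counted from the separated molecules, by 3.6 kcal/mol.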